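`COC(=O)[C:1]1=[CH:8][CH:7]=[CH:6][CH2:4][S:5]1>>COC(=O)[C:1](/[CH:8]=[CH:7]\[CH:6]=[CH2:4])=[S:5]`

`CC(C)(C)[C:1]1=[CH:8][CH:7]=[CH:6][CH2:4][S:5]1>>CC(C)(C)[C:1](/[CH:8]=[CH:7]\[CH:6]=[CH2:4])=[S:5]`

One class holds both reactions shown: taken from left to right as drawn, either one is a six-electron ring opening of a 2H-thiopyran, in which the bond from sulfur to the saturated ring carbon breaks, to an open-chain thiocarbonyl compound with a cis middle double bond.

The methoxycarbonyl member and the tert-butyl member differ in one group, the one on C1: a methoxycarbonyl group in the methoxycarbonyl member, a tert-butyl group in the tert-butyl member. On the left-hand side of each reaction stands a six-membered ring made up of S5, C1, C8, C7, C6 and C4, in which C4 is a methylene carbon bonded to sulfur. On the right-hand side stands an open chain that runs from the methylene end at C4 through C6, C7 and C8 to C1, where it ends in the thiocarbonyl sulfur S5. In both members S5-C4 breaks, and the right-hand side joins no pair of atoms that the left-hand side leaves unjoined. S5-C1 rises to a double bond, C4-C6 rises to a double bond, and C7-C8 rises to a double bond. C6-C7 drops to a single bond, and C8-C1 drops to a single bond. On the left-hand side the changed group sits on a ring carbon, and on the right-hand side on the thiocarbonyl carbon. On each side that carbon is C1, an atom whose bonds change, and it is next to S5, one end of the broken bond.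

Both reaction energies are defined alike: the difference between the reactant and the product, each at its lowest located minimum, with the left-hand side subtracted; neither the kind of energy nor the medium changes: each number is an electronic reaction energy in the gas phase; reaction energies are ranked with their signs, the more negative being the lower, and not ranked at 1.0 kcal/mol or less apart; the same structures, those optimised at B3LYP-D3(BJ)/def2-SVP, are used at both levels.

Taken at M06-2X/def2-TZVP, the reaction energy is 24.2 kcal/mol in the methoxycarbonyl member's case and 20.9 kcal/mol in the tert-butyl member's: the tert-butyl member is lower in reaction energy by 3.3 kcal/mol.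

At ωB97M-V/def2-TZVP the methoxycarbonyl member shows a reaction energy of 25.3 kcal/mol, the tert-butyl member one of 21.6 kcal/mol; the two differ by 3.7 kcal/mol, with the tert-butyl member the lower.

The difference, the tert-butyl member's reaction energy less the methoxycarbonyl member's, is itself a reaction energy: that of a formal exchange, the tert-butyl member's reaction run forwards and the methoxycarbonyl member's run backwards.

As the level changes, the methoxycarbonyl member's reaction energy shifts by +1.1 kcal/mol, the tert-butyl member's by +0.7 kcal/mol; that takes the difference from -3.3 kcal/mol to -3.7 kcal/mol: a change of 0.4 kcal/mol.

The count for this class covers 263 pairs built from 242 reactions: one reaction energy shifts by 1.4 kcal/mol and a pair's difference by 0.3 kcal/mol (median sizes); in eight pairs out of ten the difference changes by 0.5 kcal/mol at most; a lower member is named at M06-2X/def2-TZVP in 221 pairs; at ωB97M-V/def2-TZVP that member stays lower in 217, gives way in none, and the call is too close in 4; that count includes this pair.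

If a further pair from the class is to be judged, the difference at M06-2X/def2-TZVP serves as the estimate at ωB97M-V/def2-TZVP, to within 0.5 kcal/mol eight times out of ten; the ranking is kept in 217 of 221 ranked pairs; the 0.3 kcal/mol of a difference compares with 1.4 kcal/mol for a reaction energy on its own: at least double; the accuracy of either level is not what these counts test.

Carried over unchanged, this pair's difference would be off by 0.4 kcal/mol, within the 0.5 kcal/mol allowed; and the tert-butyl member keeps the lower reaction energy from M06-2X/def2-TZVP to ωB97M-V/def2-TZVP.

How often such an estimate holds was counted on some computed cases of the class; for further cases it may hold less often.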